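What can be read off the drawing before any energy is asked for? The diene `[CH2:6]=[CH:4]/[CH:2]=[CH:8]/F` carries a fluorine on C8, while its other end, C6, is a plain methylene. The alkene partner `[CH2:9]=[C:3](Cl)C(=O)OC` bears both a chlorine and a methyl ester group on C3, and C9 is a bare methylene. C6-C3 forms and C8-C9 forms, so a cyclohexene ring closes, giving `COC(=O)[C@@]1(Cl)CC=C[C@H](F)C1`. The saddle point in question is the exo one, with the ester carbonyl group s-cis to the C3-C9 double bond and the reacting atoms in a ring of six.

How high should the climb be? The forecaster reasoned that the fluorine on the diene would slow the addition. It reasoned that the chlorine would add a cost where C3 is attacked, so the barrier was expected to lie somewhat above that of the unsubstituted parent. The forecaster expected a strong release of energy, since two pi bonds would be traded for two sigma bonds.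

A barrier means nothing until its convention is fixed: what follows is electronic energy at ωB97M-V/def2-TZVP on geometries from B3LYP-D3(BJ)/def2-SVP in the gas phase wherever nothing else is named, with each barrier counted from the separated molecules. In that convention the saddle point stands at a barrier of 17.9 kcal/mol in electronic energy above the separated molecules at ωB97M-V/def2-TZVP//B3LYP-D3(BJ)/def2-SVP in the gas phase. On the height of the climb, the blind forecast of 21.0 kcal/mol for the barrier in electronic energy above the separated molecules at ωB97M-V/def2-TZVP//B3LYP-D3(BJ)/def2-SVP in the gas phase lies 3.1 kcal/mol over the calculated value. For the whole step the computed balance is a reaction energy of -49.9 kcal/mol in electronic energy between the separate, relaxed molecules of the two sides at ωB97M-V/def2-TZVP//B3LYP-D3(BJ)/def2-SVP in the gas phase. The blind forecast of -36.0 kcal/mol for the reaction energy in electronic energy between the separate, relaxed molecules of the two sides at ωB97M-V/def2-TZVP//B3LYP-D3(BJ)/def2-SVP in the gas phase lies 13.9 kcal/mol over the calculated value.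

Which kind of energy is meant? Zero-point energy is the vibrational energy that a molecule keeps even in its lowest state. Including it, going from electronic energy to electronic energy with zero-point energy at B3LYP-D3(BJ)/def2-SVP in the gas phase raises the barrier, counted from the separated molecules, by 1.6 kcal/mol. The next kind is enthalpy: going from electronic energy to enthalpy at B3LYP-D3(BJ)/def2-SVP in the gas phase moves the barrier, counted from the separated molecules, by 0.8 kcal/mol, which counts as about the same. What does free energy do to the figure? With harmonic frequencies, going from electronic energy to free energy (harmonic, 1 atm) at B3LYP-D3(BJ)/def2-SVP in the gas phase raises the barrier, counted from the separated molecules, by 14.8 kcal/mol. With the low modes treated after Grimme and the standard state changed, the calculation arrives at a barrier of 31.4 kcal/mol in free energy (low modes after Grimme, 1 M) above the separated molecules at ωB97M-V/def2-TZVP//B3LYP-D3(BJ)/def2-SVP in the gas phase.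

From where is the count taken? The two partners can first form a complex, and from that zero the same saddle point shows a barrier of 19.8 kcal/mol in electronic energy above the complex of the two partners at ωB97M-V/def2-TZVP//B3LYP-D3(BJ)/def2-SVP in the gas phase. How far apart do the two zeros lie on the level of the geometries? There, counted from the complex of the two partners the barrier in electronic energy at B3LYP-D3(BJ)/def2-SVP in the gas phase is 3.8 kcal/mol higher than counted from the separated molecules. The depth of the complex is no sharp number here: in a double-zeta basis close partners borrow each other's basis functions, and that lowers both the complex and the transition state by a few kcal/mol against the separated molecules.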